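In `C=[C:4](O)[C:8](=C)[C:6](N)=[O:7]` the reacting atoms can be located directly from the drawing. C4 is a vinylic carbon that carries a hydroxyl group and a terminal methylene group. It is joined to C8, which bears a methylene group of its own and is attached to the amide carbon C6. C6 holds the amino group and the carbonyl oxygen O7. In the product `C=[C:4](O)[O:7][C:6](N)=[C:8]=C` the enol carbon C4 hangs from O7, and C8 has become the middle carbon of an allene. Read from the two drawings, C4-O7 forms and C4-C8 breaks, C6-C8 rises to a double bond, and C6-O7 drops to a single bond. The atoms C4, C8, C6 and O7 make up a ring of four atoms at the transition state.

What would one expect from the structures alone? The forecaster reasoned that moving a sigma bond through a four-membered arrangement is awkward, so the barrier was expected to be large. The forecaster thought that the amino group on C6 and the hydroxyl group on C4 would ease the shift somewhat. The forecaster judged the allene product to be less stable than the conjugated reactant, so the transition state should lie late. The forecaster argued that the migrating carbon would have to loosen from C8 in order to swing toward O7, so that C4-C8 should change before C4-O7. The forecaster pictured no intermediate, and it expected a path in one stage.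

Two conventions are needed for following the path. For the energies, energies are given in electronic energy at B3LYP-D3(BJ)/def2-SVP in the gas phase, unless something else is named, and a barrier is counted from the minimum at the reactant end of the path. For the bonds, by bond order is meant the Wiberg bond order in the IAO basis, by charge the IAO charge.

At the reactant end of the bond-changing stretch, the thing to look at is the gap between C4 and O7 beside the bond that still ties C4 to C8: at 1% of the stretch of the path in which the bonds change the electronic energy at B3LYP-D3(BJ)/def2-SVP in the gas phase is 29.3 kcal/mol above the minimum at the reactant end of the path, with C4-O7 at 2.15 Å (bond order 0.04), C4-C8 at 1.56 Å (0.95). From here on, the two distances at C4 are the quantities to watch, and the top of the profile is met on the way. According to the calculation, the transition state comes at 61% of the stretch of the path in which the bonds change. There the profile shows a barrier of 82.6 kcal/mol in electronic energy above the minimum at the reactant end of the path at B3LYP-D3(BJ)/def2-SVP in the gas phase. A single-point energy on the same geometry yields a barrier of 85.5 kcal/mol in electronic energy above the minimum at the reactant end of the path at ωB97M-V/def2-TZVP//B3LYP-D3(BJ)/def2-SVP in the gas phase. With regard to the height, the blind forecast of 48.0 kcal/mol for the barrier in electronic energy above the minimum at the reactant end of the path at B3LYP-D3(BJ)/def2-SVP in the gas phase lies 34.6 kcal/mol under the calculated value. The blind forecast that the transition state would be late holds: judged by how far the bond changes have come, the transition state is late.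

Do the two bonds at C4 change as a pair or in sequence? The computed bond orders show that C4-O7 is half changed at 42% of the stretch of the path in which the bonds change, whereas C4-C8 is half changed at 60% of that stretch. Concerning the sequence, the blind forecast that C4-C8 would change before C4-O7 along the path does not hold: along the path C4-O7 changes before C4-C8. On the form of the profile, the forecast that the path would run in one stage holds: the path has a single stage.

What remains is the product end of the stretch, where the attachment of C4 to O7 and its separation from C8 can be inspected again: at 99% of the stretch of the path in which the bonds change the electronic energy at B3LYP-D3(BJ)/def2-SVP in the gas phase is 62.7 kcal/mol above the minimum at the reactant end of the path, with C4-O7 at 1.40 Å (bond order 0.93), C4-C8 at 2.39 Å (0.04).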